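Which bonds have to be made and broken when you read `CC[CH:7](CC)[CH2:8][S@:6](C)=[O:3]>>CC[C:7](CC)=[CH2:8].C[S:6][OH:3]` from left to right? H7-O3 forms, and H7-C7 and C8-S6 break. The step drawn here, read from left to right, is a sulfoxide syn elimination. What is the reactant? It is one neutral molecule, a sulfoxide: S6 carries a methyl group, a double bond to O3 and the methylene carbon C8. C8 links S6 to C7, and C7 bears two ethyl groups and the hydrogen H7. Where do the reacting atoms stand? O3 is on S6, S6 on C8, C8 on C7 and H7 on C7. What is new on the right? Two molecules stand there. In one, C7-C8 rises to a double bond: an alkene with C8 as its methylene end and both ethyl groups on C7. In the other, a sulfenic acid, S6 bears the methyl group and a single bond to O3, and O3 bears the former H7. Both barriers count from the reactant at its lowest located minimum, at B3LYP-D3(BJ)/def2-SVP, with geometries and harmonic frequencies of that level, as an ideal gas at 298.15 K and 1 atm; in this class one molecule passes through the saddle point. A free energy of activation holds more than the electronic barrier: the changes in zero-point energy and thermal enthalpy, and the entropy change times minus the temperature. This step's barrier is 23.9 kcal/mol in electronic energy and 20.0 kcal/mol in free energy: a correction of -3.9 kcal/mol. The class is counted over 127 steps: their median correction is -4.1 kcal/mol, and four in five of them fall between -5.0 kcal/mol and -3.4 kcal/mol; the step told here lies inside that range. Take 4.1 kcal/mol off a further step's electronic barrier to estimate its barrier in free energy; of the class's counted steps at least four in five lay within the margin, 0.9 kcal/mol. Tried on this step: 23.9 kcal/mol with 4.1 kcal/mol taken off comes to 19.8 kcal/mol; the calculation gives 20.0 kcal/mol: 0.2 kcal/mol off, inside the margin. On the same geometries the more reliable ωB97M-V/def2-TZVP gives this step an electronic barrier of 36.4 kcal/mol.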